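What changes between the two sides of `COC[C:8](=[O:3])/[CH:7]=[C:2](/C(F)(F)F)[O:4][SiH3:5]>>COC/[C:8]([O:3][SiH3:5])=[CH:7]/[C:2](C(F)(F)F)=[O:4]`?

The bond to make is O3-Si5, and the bond to break is O4-Si5. As drawn, from left to right, this step is a 1,5-shift of a silyl group between the two oxygens of a silyl enol ether of a 1,3-dicarbonyl compound.

Take the reactant along its chain. Si5 carries three hydrogens and is bonded to O4. O4 is bonded to C2, which also bears the trifluoromethyl group and is joined by a double bond to C7. C7 carries one hydrogen and is joined by a single bond to C8. C8 is a ketone carbon: it holds O3 by a double bond and bears the methoxymethyl group. The reactant is a silyl enol ether at C2 and a ketone at C8.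

Now read the product from the silicon. Si5 passes from O4 to O3. O3-C8 drops to a single bond, and C8-C7 rises to a double bond. C7-C2 drops to a single bond, and C2-O4 rises to a double bond. The product is a ketone at C2 and a silyl enol ether at C8.

Nothing was optimised in a solvent model: the gas-phase geometries are kept, and the energy in such a model is computed on them as they are; the barriers told here are electronic energies, all at B3LYP-D3(BJ)/def2-SVP; the zero of every barrier is the reactant at its lowest located minimum. From a conductor-like polarizable continuum model of acetonitrile to the SMD (solvation model based on density) continuum model of acetonitrile this step's barrier goes from 5.4 kcal/mol to 5.1 kcal/mol: a change of -0.3 kcal/mol. Looking at all 171 counted steps of this class, the same change of model shifts the barrier by -0.2 kcal/mol in the median, and by -0.3 kcal/mol to -0.2 kcal/mol in eight of ten; this step, itself counted, lies at the lower edge of that span. When a further step of the class is taken up, to get the barrier in the SMD model of acetonitrile, take 0.2 kcal/mol off the one in the conductor-like model of acetonitrile, plus or minus 0.1 kcal/mol, the span's greatest distance from the median; the margin takes up the spread of the shift: how near a continuum model comes to a real solvent is another matter. On the present step 5.4 kcal/mol less 0.2 kcal/mol comes out at 5.2 kcal/mol; the calculation in the SMD model of acetonitrile gives 5.1 kcal/mol, a distance of 0.1 kcal/mol, inside the margin; without the 0.2 kcal/mol of the rule the gap is 0.3 kcal/mol.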